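The forecaster could see the structures of one reaction step and the bonds that change; it could see no number from the calculation. The step as drawn is `[C@@H]12[C@@H](CC[c:1]3[c:5]c(/c(cc[c:8]23)=N/C)OC[CH:6]=[CH2:2])[C@@H]2CC[C@@H]([C@@]2(C)CC1)O>>c1/c(=N\C)c2OC[C@@H:6]([c:5]2[c:1]2CC[C@H]3[C@H]4[C@]([C@H](CC4)O)(C)CC[C@@H]3[c:8]2c1)[CH2:2]`. What happens here is a closure of a five-membered ring by an aryl radical onto an allyl group. The reactant holds a seven-membered ring that carries an allyloxy group. C5 lies in that ring and bears the unpaired electron in the reactant. C6 is the inner alkene carbon of the allyl group, and C2 is its terminal carbon. The bond C6-C5 forms, and in the product C2 is a methylene carbon with the unpaired electron.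

The forecaster pictured a very reactive radical at C5, with its unpaired electron in an in-plane orbital of high s character. It reasoned that a weak alkene pi bond and a high-energy radical would be traded for a strong carbon-carbon bond, and it expected a strongly exergonic step with an early transition state. The tether of three atoms should let the alkene approach that orbital at a good angle. The forecaster argued that free energy would add a cost because the allyl chain would lose rotational freedom in the cyclic transition state. The forecaster concluded that the free energy barrier would be low. An early transition state should leave the forming C6-C5 bond long, with the tether pulling it in slightly.

For the numbers that bear on these questions, gas-phase free energy (1 atm, 298 K, low modes after Grimme) is meant, measured from the minimum on the reactant side. Both energies and geometries rest on OrbMol v2, a neural network potential. The calculation assigns the step a 7.6 kcal/mol barrier; the blind guess of 6.0 kcal/mol for the barrier came out 1.6 kcal/mol too low. The energy of the whole step appears as a reaction energy of -22.5 kcal/mol from the first minimum to the last. The path started from one initial conformer.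

The geometries come next, set side by side for each bond. C2-C6 is a double bond as drawn in the reactant and a single bond as drawn in the product. The alkene bond has C2-C6 at 1.32 Å at the path's start, C2-C6 at 1.34 Å at the transition state and C2-C6 at 1.49 Å at the product end of the path. In the ring, C5 is bonded to C1, and C1 is bonded to C8. For the bond at C5, the computation finds a C5-C1 length of 1.34 Å at the start of the path, C5-C1 at 1.41 Å at the transition state and C5-C1 at 1.45 Å at the path's end. The neighbouring ring bond has a C1-C8 length of 1.43 Å at the path's reactant end, C1-C8 at 1.37 Å at the saddle point and C1-C8 at 1.36 Å at the path's product end. The bond that closes the new ring remains. The optimised product has C6-C5 of length 1.54 Å at the path's product end. The saddle point has a C6-C5 length of 2.37 Å at the transition state; the guess of 2.30 Å for C6-C5 came out 0.07 Å too short. The potential was built to copy ωB97M-V in def2-TZVPD.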